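Bonds first, read off the labels of `[H]/N=[C:4](/N)[N+:3](=[C:2](C)C)[CH-:1]C>>[H]/N=[C:4](/N)[CH:1](C)[N:3]=[C:2](C)C`: C1-C4 has to be made and C4-N3 has to be broken. The class of this step gathers steps that start from one molecule, drawn from a public data set and recomputed alike, in each of which, as here, a carbon-carbon bond forms and a carbon-nitrogen bond breaks. Membership goes by the changing bonds and by which of them share an atom, not by what else the molecule bears; the largest member has 10 non-hydrogen atoms.

Taken as a drawing, the starting material is a single molecule with two formal charges on neighbouring atoms: plus on N3, minus on C1. The reaction happens within that molecule, with nothing added and nothing lost, and both sides have the same atoms. N3 has three neighbours: it is double-bonded to C2 and singly bonded to C1 and C4. C2 bears two methyl groups. C1 bears one methyl group and one hydrogen. C4 is the carbon of an amidine group: it has a double bond to an imine nitrogen, which carries a hydrogen, and a single bond to an amino group. At the saddle point C1, N3 and C4 form a three-membered ring, and C2 lies outside that ring. In the product C1 is a neutral carbon with four neighbours: hydrogen, methyl, N3 and C4. N3 has two neighbours, C1 and C2, and every atom is neutral, with the amidine group now on carbon and the nitrogen part of an imine.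

Counted from the minimum at the reactant end of the path: electronic energies, gas phase, geometries from B3LYP-D3(BJ)/def2-SVP throughout. Between B3LYP/def2-SVP and B3LYP-D3(BJ)/def2-SVP this step's barrier moves by +1.0 kcal/mol: from 28.3 kcal/mol to 29.3 kcal/mol. Eight of ten of the 155 steps of its class computed alike show a move between -0.3 kcal/mol and +0.8 kcal/mol, with a median of +0.3 kcal/mol: this step lies over the upper end of that span. A small median move, +0.3 kcal/mol: the allowance is what to mind; for a next step computed alike expect the barrier at B3LYP-D3(BJ)/def2-SVP within 0.6 kcal/mol of its barrier at B3LYP/def2-SVP plus the class's median: the sum lay that near in eight of ten or more of the steps counted. Left as it stands, this step's 28.3 kcal/mol at B3LYP/def2-SVP lies 1.0 kcal/mol from its barrier at B3LYP-D3(BJ)/def2-SVP; the sum with the median, 28.6 kcal/mol, is 0.7 kcal/mol off, outside the allowance. This step is itself among the 155 steps counted.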